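The forecaster could see the structures and the bonds that change, along with the level, the medium and the question asked. It could see no energy, no length and no charge. The step as drawn is `COc1ccc([C:7]#[N+:2][CH2-:8])cc1.FC(F)(F)C[C:4]#[CH:6]>>COc1ccc([C:7]2=[N:2][CH2:8][C:4](CC(F)(F)F)=[CH:6]2)cc1`. The step drawn here, read from left to right, is a 1,3-dipolar cycloaddition of a nitrile ylide to an alkyne. Partner A is `[CH2-:8][N+:2]#[C:7]c1ccc(OC)cc1`, which bears N2, C7 and C8, and partner B is `[CH:6]#[C:4]CC(F)(F)F`, which bears C4 and C6.

What can be read from the drawing alone? C7 bears the methoxyphenyl ring, N2 stands between C7 and C8, and C8 is the methylene end of partner A. In partner B, C4 carries the trifluoroethyl group and C6 is the terminal alkyne carbon. The new bonds C7-C6 and C8-C4 form, and they close a five-membered ring of C7, N2, C8, C4 and C6.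

What would have to be known to place the barrier? The forecaster reasoned that partner A would donate into the alkyne. It expected the methoxyphenyl ring to push further electron density into partner A. The forecaster thought that the trifluoromethyl group would help by lowering the acceptor orbital of the alkyne, but that the triple bond would lack conjugative activation. The forecaster inferred one figure for the barrier above the complex of the two partners from that balance.

And the two forming bonds? The forecaster assumed, probably mistakenly, that the highest occupied orbital of partner A would be concentrated on C8; in a nitrile ylide of this kind the larger coefficient usually lies on the nitrile carbon, C7. It reasoned that C8-C4 should be the shorter forming bond at the transition state, and it expected C7-C6 to stay the longer because C7 would have to bend away from linearity. The forecaster expected the step to be strongly exothermic, and it concluded that the transition state should be early.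

Each of these claims needs testing against a number. Before any energy is read, its terms need fixing: what follows is electronic energy at ωB97M-V/def2-TZVP on geometries from B3LYP-D3(BJ)/def2-SVP in the gas phase wherever nothing else is named, with each barrier counted from the complex of the two partners.

What does it cost to bend the partners, and how much comes back once they interact? The 8.8 kcal/mol of electronic energy to distort partner A, the 6.6 kcal/mol of electronic energy to distort partner B and the electronic interaction energy of -10.9 kcal/mol between them add up to the barrier of 4.5 kcal/mol in electronic energy above the separated molecules at B3LYP-D3(BJ)/def2-SVP in the gas phase. One more figure is needed. Starting from the complex of the two partners, the calculation finds an 11.3 kcal/mol barrier in electronic energy above the complex of the two partners at ωB97M-V/def2-TZVP//B3LYP-D3(BJ)/def2-SVP in the gas phase. The blind forecast of 13.0 kcal/mol for the barrier in electronic energy above the complex of the two partners at ωB97M-V/def2-TZVP//B3LYP-D3(BJ)/def2-SVP in the gas phase lies 1.7 kcal/mol over the calculated value and counts as a hit. The whole path, for its part, has a reaction energy in electronic energy between the minima at the two ends of the path at ωB97M-V/def2-TZVP//B3LYP-D3(BJ)/def2-SVP in the gas phase that comes to -92.6 kcal/mol.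

How far apart are the reacting carbons at the saddle point? The optimised structure has a C7-C6 distance of 2.44 Å at the transition state. The forecast of 2.45 Å for C7-C6 is 0.01 Å longer than the calculated value and counts as a hit. The second pair of carbons comes next, with a C8-C4 distance of 2.54 Å. The forecast of 2.20 Å for C8-C4 is 0.34 Å shorter than the calculated value. The guess that C8-C4 would be the shorter forming bond does not hold. For scale, the path ends with a C7-C6 distance of 1.48 Å at the product end of the path and a C8-C4 distance of 1.51 Å.

A distance alone leaves open how much bonding exists at that point, so bond orders have to be consulted. Their terms come here: the charges are IAO charges and the bond orders are of Wiberg's kind, in the IAO basis, at B3LYP-D3(BJ)/def2-SVP. The forming bonds appear as C7-C6 with a bond order of 0.21 at the transition state and C8-C4 with a bond order of 0.19. Two bonds already present in the partners stand beside them, C6-C4 with a bond order of 2.65 and C8-N2 with a bond order of 1.48. How far have the forming bonds come on their way to the product? The two forming bonds have made 18% of their change in bond order on average, and at the transition state, C8-C4 and C7-C6 are about equally far along.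

What, then, is the position of this saddle point on the path? The blind forecast that the transition state would be early holds: this is an early transition state.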